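"How much does the barrier of this step depend on the level of theory?"

Let us read the structures before any energy comes in. In the ring `O=c1o[cH:1][cH:8][cH:9][c:6]1C(F)(F)F`, C6 carries the trifluoromethyl group and is bonded to the ring's carbonyl carbon. C1 carries a hydrogen and is bonded to the ring oxygen. C8 and C9 lie between those two carbons, each with its own hydrogen. In the partner `C[C:2]#[CH:3]`, C2 carries the methyl group and C3 carries a hydrogen. The whole step, as drawn, is `O=c1o[cH:1][cH:8][cH:9][c:6]1C(F)(F)F.C[C:2]#[CH:3]>>C[C:2]1=[CH:3][C@@:6]2(C(F)(F)F)C(=O)O[C@@H:1]1[CH:8]=[CH:9]2`.

As drawn, from left to right, this step is a Diels-Alder reaction of a 2-pyrone with an alkyne.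

Now compare the two sides. Two bonds form, C6-C3 and C1-C2. C3-C2 is a triple bond on the left and a double bond on the right. C9-C8 rises to a double bond, while C6-C9 and C8-C1 each drop to a single bond. The carbonyl carbon and the ring oxygen stay in the product, where they make a bridge between C6 and C1.

That leaves two open questions. How high is the saddle point between these two sides? And how far does that number differ from one level to another? The saddle point and the minima on both sides were optimised at B3LYP-D3(BJ)/def2-SVP, and every other level here is a single-point energy on those optimised structures.

Before any number, one convention: unless something else is named, an energy here is an electronic energy at B3LYP-D3(BJ)/def2-SVP in the gas phase, and a barrier is counted from the separated molecules.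

Take the shifts ahead of the barriers, beginning with the level that keeps the basis set and the functional's name. Going from B3LYP-D3(BJ)/def2-SVP to B3LYP/def2-SVP//B3LYP-D3(BJ)/def2-SVP, in electronic energy in the gas phase, raises the barrier, counted from the separated molecules, by 8.7 kcal/mol. Staying with that basis set, going from B3LYP-D3(BJ)/def2-SVP to ωB97X-D/def2-SVP//B3LYP-D3(BJ)/def2-SVP, in electronic energy in the gas phase, raises the barrier, counted from the separated molecules, by 3.6 kcal/mol. For the level with another functional and another basis set, going from B3LYP-D3(BJ)/def2-SVP to M06-2X/6-311+G(d,p)//B3LYP-D3(BJ)/def2-SVP, in electronic energy in the gas phase, raises the barrier, counted from the separated molecules, by 2.5 kcal/mol.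

And the barriers themselves, in that order? The optimised saddle point carries a 19.3 kcal/mol barrier at B3LYP-D3(BJ)/def2-SVP in the gas phase, in electronic energy, above the separated molecules. Beside it stands a 28.0 kcal/mol barrier at B3LYP/def2-SVP//B3LYP-D3(BJ)/def2-SVP in the gas phase, in electronic energy, above the separated molecules. Next comes a 22.9 kcal/mol barrier at ωB97X-D/def2-SVP//B3LYP-D3(BJ)/def2-SVP in the gas phase, in electronic energy, above the separated molecules. The series closes with a 21.8 kcal/mol barrier at M06-2X/6-311+G(d,p)//B3LYP-D3(BJ)/def2-SVP in the gas phase, in electronic energy, above the separated molecules.

What about the two ends of the step, the separated molecules and the bridged product? The calculation gives a reaction energy of -36.9 kcal/mol at B3LYP-D3(BJ)/def2-SVP in the gas phase, in electronic energy, between the separate, relaxed molecules of the two sides. Beside it stands a reaction energy of -28.6 kcal/mol at B3LYP/def2-SVP//B3LYP-D3(BJ)/def2-SVP in the gas phase, in electronic energy, between the separate, relaxed molecules of the two sides. Next comes a reaction energy of -43.1 kcal/mol at ωB97X-D/def2-SVP//B3LYP-D3(BJ)/def2-SVP in the gas phase, in electronic energy, between the separate, relaxed molecules of the two sides. The series closes with a reaction energy of -37.4 kcal/mol at M06-2X/6-311+G(d,p)//B3LYP-D3(BJ)/def2-SVP in the gas phase, in electronic energy, between the separate, relaxed molecules of the two sides.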